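The forecaster thought at once of an insertion, with the enol double bond pushed into the single bond between the formyl carbon and the vinyl carbon of the enal. The drawn structures show the job plainly. In `C=[CH:5][CH:3]=O.C/[CH:8]=[CH:6]\O>>C=[CH:5][CH:8](C)[CH:6](O)[CH:3]=O` the bond C3-C5 breaks, C6-C3 forms and C8-C5 forms, and the four labelled carbons are the only ones that take part. Partner A is `C=[CH:5][CH:3]=O`, which bears C3 and C5, and partner B is `C/[CH:8]=[CH:6]\O`, which bears C6 and C8.

The forecaster reasoned that four atoms and four electrons in a closed loop would make a poor arrangement for a single-step exchange of bonds. It reasoned that a tight four-membered saddle point would be needed, or else one where the bonds change unevenly. The forecaster thought that the hydroxyl group on C6 should make C8 the attacking carbon of the enol, but mistook C5 for the electron-receiving carbon of the enal, whose electrophilic sites are really the formyl carbon C3 and the terminal β carbon. It expected C8-C5 to be the more developed of the two new bonds. The forecaster argued that C3 would have to reach C6 while still partly attached to C5, and that this should keep C6-C3 the more stretched contact. Cutting a carbon-carbon single bond with only an enol to help was expected to be very costly, whatever help the polar groups might give. The forecaster judged that one bond breaking against two forming should leave the saddle point in the middle of the path.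

Now to the optimised saddle point, where the reacting atoms form a ring of four atoms. The acyl carbon comes in close, with C6-C3 measuring 1.65 Å at the transition state. On this contact, the forecast of 2.30 Å for C6-C3 is 0.65 Å longer than the calculated value. The other new bond shows C8-C5 measuring 2.05 Å. The forecast of 2.15 Å for C8-C5 is 0.10 Å longer than the calculated value and counts as a hit. The bond that has to go appears as C3-C5 measuring 1.67 Å, against C3-C5 measuring 1.47 Å at the reactant end of the path.

How far has each bond come? For what follows, charges are IAO charges and bond orders are Wiberg bond orders in the IAO basis, at B3LYP-D3(BJ)/def2-SVP. In these terms, C6-C3 has made 78% of its change in bond order at the transition state, while C8-C5 has made 37% of its change in bond order. The forecast that C8-C5 would be the more developed new bond, and C6-C3 the more stretched contact, does not hold. For the old bond, C3-C5 has made 32% of its change in bond order. Over the set, the three forming and breaking bonds have made 49% of their change in bond order on average. As to where the saddle point lies on the path, the blind forecast that the transition state would be central holds: this is a central transition state.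

That leaves the cost. For the energies, the level is ωB97M-V/def2-TZVP//B3LYP-D3(BJ)/def2-SVP in the gas phase and the energies are given in electronic energy, unless something else is named; a barrier is counted from the complex of the two partners. Bending the two molecules into the shapes they have in the four-membered ring is paid for separately by each: the electronic distortion energy of partner B at B3LYP-D3(BJ)/def2-SVP in the gas phase, 26.1 kcal/mol, is smaller than that of partner A, 40.9 kcal/mol. Set against this is an electronic interaction energy of -13.7 kcal/mol between the two distorted partners at the transition state at B3LYP-D3(BJ)/def2-SVP in the gas phase. The product side of the path is reached with a -15.1 kcal/mol reaction energy in electronic energy between the minima at the two ends of the path at ωB97M-V/def2-TZVP//B3LYP-D3(BJ)/def2-SVP in the gas phase. For the climb itself the calculation finds a barrier of 66.4 kcal/mol in electronic energy above the complex of the two partners at ωB97M-V/def2-TZVP//B3LYP-D3(BJ)/def2-SVP in the gas phase. The blind forecast of 58.0 kcal/mol for the barrier in electronic energy above the complex of the two partners at ωB97M-V/def2-TZVP//B3LYP-D3(BJ)/def2-SVP in the gas phase lies 8.4 kcal/mol under the calculated value.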